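Frontier orbitals open this analysis, and two molecules supply them: partner A is `[CH2-:4]/[N+:8](C)=[CH:3]/[C:1](C)=O`, which bears C1, C3, C4 and N8, and partner B is `[CH2:7]=[C:2](C)CC#N`, which bears C2 and C7. The calculation places the HOMO of partner A at -5.2 eV at B3LYP-D3(BJ)/def2-SVP and the LUMO of partner A at -1.5 eV at B3LYP-D3(BJ)/def2-SVP. The second molecule has the HOMO of partner B at -7.5 eV at B3LYP-D3(BJ)/def2-SVP and the LUMO of partner B at -0.3 eV at B3LYP-D3(BJ)/def2-SVP. Which occupied orbital stands closer to the empty orbital of the other molecule? Here, the gap from the HOMO of partner B to the LUMO of partner A at B3LYP-D3(BJ)/def2-SVP, 6.0 eV, is larger than the gap from the HOMO of partner A to the LUMO of partner B at B3LYP-D3(BJ)/def2-SVP, 4.9 eV.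

The reaction as drawn is `C/[N+:8]([CH2-:4])=[CH:3]\[C:1](C)=O.C[C:2](CC#N)=[CH2:7]>>C[N:8]1[CH2:4][C@@:2](C)(CC#N)[CH2:7][C@H:3]1[C:1](C)=O`. As drawn, from left to right, this step is a 1,3-dipolar cycloaddition of an azomethine ylide to an alkene. Two bonds form, C3-C7 and C4-C2, and C7-C2 and C3-N8 each drop to a single bond. The drawn product holds a five-membered ring with one nitrogen atom. C3 bears an acetyl group through C1, C2 bears a methyl group and a cyanomethyl group, and N8 bears a methyl group. How long are the new bonds at the saddle point, how far have they come, and which way does charge move?

The optimised transition state, of exo shape, has C3-C7 at 2.40 Å and C4-C2 at 2.28 Å at the transition state. By bond order is meant the Wiberg bond order in the IAO basis, by charge the IAO charge, at B3LYP-D3(BJ)/def2-SVP. The bond orders there are C3-C7 with a bond order of 0.29 at the transition state and C4-C2 with a bond order of 0.33, while the alkene bond stands at C7-C2 with a bond order of 1.55. In terms of progress, on average the two forming bonds stand at 31% of their change in bond order, and the saddle point is early. Along the computed path, the path runs in one stage. As for charge, partner A has given up 0.12 e of charge at the transition state, and partner B has taken up 0.12 e of charge at the transition state.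

What does reaching this shape cost? Here, unless something else is named, barriers are counted from the complex of the two partners and given in electronic energy, in the gas phase, at M06-2X/def2-TZVP//B3LYP-D3(BJ)/def2-SVP. For the bending of each partner, the electronic distortion energy of partner A at B3LYP-D3(BJ)/def2-SVP in the gas phase, 10.1 kcal/mol, and that of partner B, 10.1 kcal/mol, are about the same. How high is the step itself? The calculation arrives at a barrier that comes to 11.6 kcal/mol in electronic energy above the complex of the two partners at M06-2X/def2-TZVP//B3LYP-D3(BJ)/def2-SVP in the gas phase. Where does the step end? The path closes with a reaction energy that comes to -44.1 kcal/mol in electronic energy between the minima at the two ends of the path at M06-2X/def2-TZVP//B3LYP-D3(BJ)/def2-SVP in the gas phase.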